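`Cc1cc[c:8]([N:1]=[N+:2]=[N-:4])[n:9]c1`

An azide group sits on C8 of a pyridine ring, directly beside the ring nitrogen N9, in `Cc1cc[c:8]([N:1]=[N+:2]=[N-:4])[n:9]c1>>Cc1cc[c:8]2[n:1][n:2][n:4][n:9]2c1`. As drawn, from left to right, this step is an azide-tetrazole ring closure.

What makes up the group on C8? It is a chain of three nitrogens, running from C8 through N1 and N2 to the end atom N4. As drawn, N2 carries the formal positive charge and N4 the formal negative one.

What surrounds N9? Its two neighbours in the reactant are C8 and an unsubstituted ring carbon. A methyl group stands on the next ring carbon along, two ring atoms away from N9.

Which bonds change? N9-N4 forms, and this closes the end of the azide chain onto the ring nitrogen. C8-N1, drawn single in the reactant, gains double-bond character.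

What does the product look like? It is bicyclic: a five-membered ring of one carbon and four nitrogens shares C8 and N9 with a six-membered ring that holds the methyl group. N9 is bonded to three atoms, and every atom is drawn neutral.

A solvent model enters by single points alone, on the geometries optimised in the gas phase; all barriers rest on electronic energies from B3LYP-D3(BJ)/def2-SVP; the zero of every barrier is the reactant at its lowest located minimum.

For this step a barrier of 20.3 kcal/mol in the gas phase stands beside one of 19.6 kcal/mol in a conductor-like polarizable continuum model of toluene, and the shift is -0.7 kcal/mol.

Looking at all 414 counted steps of this class, the median shift of the barrier is -0.6 kcal/mol; eight of ten lie between -0.9 kcal/mol and -0.2 kcal/mol; this step is one of the counted; it lies within that span.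

For a further step that belongs to this class, the barrier in the conductor-like model of toluene is estimated as the one in the gas phase less 0.6 kcal/mol; the margin on that is 0.4 kcal/mol, the farthest that the span runs from its median; the margin is as wide as the shift scatters in the class and says nothing of a model's accuracy; more than half of the median shift is margin here (0.4 kcal/mol of 0.6 kcal/mol): the direction carries to a further step, the size much less so.

Taking this step as the case, 20.3 kcal/mol less 0.6 kcal/mol is 19.7 kcal/mol; computed in the conductor-like model of toluene, the barrier is 19.6 kcal/mol, so that 0.1 kcal/mol lies between the two, inside the margin; without the 0.6 kcal/mol of the rule the gap is 0.7 kcal/mol.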